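In `C1CC1S[C:4]([O:1][CH2:6][CH:3]=[CH2:2])=[S:8]>>C1CC1S[C:4](=[O:1])[S:8][CH2:2][CH:3]=[CH2:6]`, the bond S8-C2 has to be made and the bond O1-C6 has to be broken. The reactant is a dithiocarbonate. Its central carbon C4 carries three atoms: the thione sulfur S8 by a double bond, the oxygen O1 by a single bond, and a second, unlabelled sulfur that bears a cyclopropyl ring of three carbons. O1 bears an allyl group with no substituent: the methylene carbon C6, the methine carbon C3 and the terminal methylene carbon C2, with a double bond from C3 to C2. At the saddle point the atoms S8, C4, O1, C6, C3 and C2 form a ring of six, in the boat shape. In the same step, C4-O1 rises to a double bond and S8-C4 drops to a single bond. C4 is now a carbonyl carbon between two sulfur atoms. C6-C3 rises to a double bond and C3-C2 drops to a single bond. The allyl group now hangs on S8 through C2, and C6 is the terminal methylene. This reaction's class has a card (the numbers of one class's reactions, counted together), which rests on 33 reactions of our own computing; each is, as drawn, a [3,3] rearrangement of an O-allylic thiono compound to the S-allylic thiolo compound, drawn as one step; all of them start from an O-allyl xanthate whose allyl part bears no group; for each the path counted is the one that passes through a boat-shaped saddle point. At ωB97M-V/def2-TZVP//B3LYP-D3(BJ)/def2-SVP in the gas phase, all energies are electronic; a barrier counts from the minimum at the reactant end of the path. On the card the middle eight tenths of the barriers run from 27.8 kcal/mol to 31.2 kcal/mol, around a median of 30.0 kcal/mol. As an estimate for a member left out, the median of the others has a mean absolute error of 1.2 kcal/mol; for 85% of the members it lies within two kcal/mol. Made without this reaction, the estimate is 29.7 kcal/mol. This reaction's own calculation finds a barrier of 30.8 kcal/mol. Held against the range that eight in ten of the card's barriers fill, this barrier lies inside it. The estimate came out 1.1 kcal/mol too low, a miss about as large as the card's mean error of 1.2 kcal/mol. At the saddle point, the card has S8-C2 between 2.58 Å and 2.69 Å in eight of ten reactions and estimates 2.61 Å; calculated: 2.58 Å; the card has O1-C6 between 1.90 Å and 1.93 Å in eight of ten reactions and estimates 1.91 Å; calculated: 1.90 Å.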